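`O=[N+]([O-])c1cccc([N:2]=[N+:7]=[N-:8])c1.N#CC[CH:5]=[CH2:6]`

The ring in which the bonds change has five atoms, N2, N7, N8, C5 and C6, and the drawn reaction shows where each of them starts and ends: `O=[N+]([O-])c1cccc([N:2]=[N+:7]=[N-:8])c1.N#CC[CH:5]=[CH2:6]>>N#CC[C@@H:5]1[N:8]=[N:7][N:2](c2cccc([N+](=O)[O-])c2)[CH2:6]1`. On the left, N2, N7 and N8 form a chain of three nitrogens, with N2 attached to a benzene ring that carries a nitro group. C5 and C6 are the two alkene carbons. C6 is a methylene end, and C5 bears a methylene group that leads to the cyano group. On the right, N2 is bonded to C6 and N8 is bonded to C5, so two new bonds close a ring. C6-C5 drops to a single bond, and N2-N7 drops to a single bond. As drawn, from left to right, this step is a 1,3-dipolar cycloaddition of an azide to an alkene.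

A drawing holds no energy, so what has to be known? How high does the saddle point of this step stand? What exactly is being quoted when somebody names that height: which kind of energy, counted from which zero, at which level of theory? If the structures stay and only the level is exchanged, what becomes of the figure? And where does the step end, in energy?

The level is ωB97M-V/def2-TZVP//B3LYP-D3(BJ)/def2-SVP in the gas phase, the energies are given in electronic energy and a barrier is counted from the separated molecules, unless something else is named. With that convention settled, this step has a barrier of 17.4 kcal/mol at ωB97M-V/def2-TZVP//B3LYP-D3(BJ)/def2-SVP in the gas phase, in electronic energy, above the separated molecules.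

One figure invites the sceptic's next question: what do the other levels say about the very same saddle point? The test is plain: keep the structures and exchange the level. Level after level on the same structures (the saddle point and the minima on both sides, from B3LYP-D3(BJ)/def2-SVP), the barrier in electronic energy above the separated molecules in the gas phase reads 11.3 kcal/mol at B3LYP-D3(BJ)/def2-SVP, 16.1 kcal/mol at M06-2X/6-311+G(d,p), 19.8 kcal/mol at M06-2X/def2-TZVP, 15.6 kcal/mol at ωB97X-D/def2-SVP and 17.4 kcal/mol at ωB97M-V/def2-TZVP.

Each of these entries needs a point of reference, and the source of the structures supplies one. Take the first comparison: going from B3LYP-D3(BJ)/def2-SVP to M06-2X/6-311+G(d,p)//B3LYP-D3(BJ)/def2-SVP, in electronic energy in the gas phase, raises the barrier, counted from the separated molecules, by 4.8 kcal/mol. The second pair stays with the same functional family: going from B3LYP-D3(BJ)/def2-SVP to M06-2X/def2-TZVP//B3LYP-D3(BJ)/def2-SVP, in electronic energy in the gas phase, raises the barrier, counted from the separated molecules, by 8.5 kcal/mol. One pair remains: going from B3LYP-D3(BJ)/def2-SVP to ωB97X-D/def2-SVP//B3LYP-D3(BJ)/def2-SVP, in electronic energy in the gas phase, raises the barrier, counted from the separated molecules, by 4.3 kcal/mol.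

That leaves the last question, the far end of the path, where the ring stands closed. The step shows a -22.1 kcal/mol reaction energy at B3LYP-D3(BJ)/def2-SVP in the gas phase, in electronic energy, between the minima at the two ends of the path. It also has a -26.0 kcal/mol reaction energy at ωB97M-V/def2-TZVP//B3LYP-D3(BJ)/def2-SVP in the gas phase, in electronic energy, between the minima at the two ends of the path.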